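At the reactant end there are two separate molecules, and every bond is still as drawn. One is `CC[C:3]#[N+:1][O-:7]`, a chain of three reacting atoms: C3, which carries the ethyl group, is triply bonded to N1, and N1 holds a formal positive charge beside the formal negative charge on O7. The other is `C[C:5]1=[CH:8]C1`, a three-membered ring with a double bond between C5 and C8. C5 carries the methyl group; C8 carries a hydrogen.

The product is `CC[C:3]1=[N:1][O:7][C@@:5]2(C)C[C@@H:8]12`. Reading it against the starting materials shows what has to happen. C3-C8 forms, and O7-C5 forms. The C3-N1 triple bond is drawn as a double bond in the product, and the C8-C5 double bond drops to a single bond. The three-membered ring stays intact, so the product has a new five-membered ring joined to the old small ring along the bond between C5 and C8. The formal charges on N1 and O7 are gone. The whole change is `CC[C:3]#[N+:1][O-:7].C[C:5]1=[CH:8]C1>>CC[C:3]1=[N:1][O:7][C@@:5]2(C)C[C@@H:8]12`.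

For someone who wants to use this chemistry, three questions are open. How high is the climb? Where on the way does the top of it lie? And how do the two new bonds, one from carbon to carbon and one from oxygen to carbon, come along as the path is followed?

Two conventions are needed to read what comes next. On the energies, energies are given in electronic energy at B3LYP-D3(BJ)/def2-SVP in the gas phase, unless something else is named, and a barrier is counted from the complex of the two partners. On the bonds, bond orders are Wiberg bond orders in the IAO basis.

The place to start looking is the two gaps between the partners, from C3 to C8 and from O7 to C5. In the calculation, 1% into the stretch of the path in which the bonds change, the electronic energy at B3LYP-D3(BJ)/def2-SVP in the gas phase stands at 7.9 kcal/mol above the complex of the two partners; C3-C8 is 2.56 Å long (bond order 0.06), O7-C5 is 2.64 Å long (0.05).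

Next comes the top of the climb, where the reacting atoms form a ring of five atoms: C3, N1, O7, C5 and C8. The same two gaps are the thing to watch. Here 22% into that stretch the energy stands at 12.3 kcal/mol; C3-C8 is 2.27 Å long (bond order 0.23), O7-C5 is 2.45 Å long (0.16). As for its place on the way, the transition state comes at 22% of the stretch of the path in which the bonds change, and judged by how far the bond changes have come, the transition state is early.

How high is that top? The optimised saddle point has a barrier in electronic energy above the complex of the two partners at B3LYP-D3(BJ)/def2-SVP in the gas phase that comes to 12.3 kcal/mol. A second energy evaluation on the same geometry yields a barrier in electronic energy above the complex of the two partners at ωB97M-V/def2-TZVP//B3LYP-D3(BJ)/def2-SVP in the gas phase that comes to 14.6 kcal/mol.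

Is there any resting place between the top and the product? According to the computed path, the path has a single stage.

How does each new bond progress? For the carbon-carbon link, C3-C8 reaches half of its change at 39% of the stretch of the path in which the bonds change. For the oxygen-carbon link, O7-C5 reaches half of its change at 53% of that stretch.

What remains is the product end, where the five-membered ring is closed and the two gaps have become bonds of the bicyclic skeleton. The lengths and bond orders of both are again the thing to read, along with the energy. There, 99% into the stretch of the path in which the bonds change, the electronic energy at B3LYP-D3(BJ)/def2-SVP in the gas phase stands at 53.9 kcal/mol below the complex of the two partners; C3-C8 is 1.51 Å long (bond order 1.00), O7-C5 is 1.58 Å long (0.86).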